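`CC/[N:1]=[C:9](C)/[CH:4]=[C:8](/C)[O:2][C:3](C)=O`

What happens to the barrier for moving the acetyl group from O2 to N1 when the ethyl group on N1 gives way to a 2-furyl group? Start with the two reactants, the ethyl member `CC/[N:1]=[C:9](C)/[CH:4]=[C:8](/C)[O:2][C:3](C)=O` and the 2-furyl member `C[C:3](=O)[O:2]/[C:8](C)=[CH:4]\[C:9](C)=[N:1]\c1ccco1`. In each, C3, the carbonyl carbon of the acetyl group, is bonded to O2. O2 stands on C8, C8 is doubly bonded to C4, and C9 is doubly bonded to N1. In the product, C3 sits on N1: N1-C3 forms and O2-C3 breaks. Along the chain, C8-O2 rises to a double bond, C9-C4 rises to a double bond, N1-C9 drops to a single bond and C4-C8 drops to a single bond.

Where is the change? On N1 itself, an atom that gains a bond. That leaves you with open questions. What happens to the barrier? What do the two transition states look like? Where does each reaction end?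

Take the barrier. Unless something else is named, an energy here is an electronic energy at ωB97M-V/def2-TZVP on geometries from B3LYP-D3(BJ)/def2-SVP in the gas phase, and a barrier is counted from the reactant at its lowest located minimum. The calculation finds that from the ethyl member to the 2-furyl member the barrier in electronic energy above the reactant at its lowest located minimum at ωB97M-V/def2-TZVP//B3LYP-D3(BJ)/def2-SVP in the gas phase goes up by 1.5 kcal/mol, from 7.9 kcal/mol to 9.4 kcal/mol.

Now to the saddle points. Which bond do you look at now? N1-C3, the bond on the atom that carries the varied group. Here you find N1-C3 measuring 1.87 Å at the transition state of the ethyl member, beside N1-C3 measuring 1.84 Å at the transition state of the 2-furyl member.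

And the bond that is breaking? In the optimised structures, O2-C3 at the transition state of the 2-furyl member, 1.58 Å, is longer than that bond at the transition state of the ethyl member, 1.52 Å.

How far have these two bonds come? By bond order is meant the Wiberg bond order in the IAO basis, at B3LYP-D3(BJ)/def2-SVP. For this pair, the mean share of their change in bond order that the two forming and breaking bonds have made at the transition state of the 2-furyl member, 41%, is larger than that at the transition state of the ethyl member, 32%. Where does that place each saddle point on the path? Here, the transition state of the ethyl member is early, and the transition state of the 2-furyl member is central.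

How evenly do the two bonds change? In the computed saddle points, the synchronicity at the transition state of the ethyl member, 0.86, and that at the transition state of the 2-furyl member, 0.89, are about the same.

Where does the step end? Each product carries C3 on N1, with O2 as a carbonyl oxygen on C8. For these products, the reaction energy in electronic energy between the separate, relaxed molecules of the two sides at ωB97M-V/def2-TZVP//B3LYP-D3(BJ)/def2-SVP in the gas phase for the 2-furyl member, -7.9 kcal/mol, is higher than that for the ethyl member, -9.3 kcal/mol.

Finally, hold the barriers you began with against one more pair: the barrier in electronic energy above the reactant at its lowest located minimum at B3LYP-D3(BJ)/def2-SVP in the gas phase for the ethyl member, 5.4 kcal/mol, is lower than that for the 2-furyl member, 10.4 kcal/mol.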